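On seeing `C[C@@H:6](c1c(F)c(F)c(F)c(F)c1F)[OH:9].C[N:4]=[CH2:7]>>C[C:6](c1c(F)c(F)c(F)c(F)c1F)=[O:9].C[NH:4][CH3:7]`, the forecaster pictured H6 and H9 moving across in one cyclic motion. It thought that H6 would travel to C7 as a hydride-like unit and that H9 would travel to N4 as a proton.

What exactly is drawn here? As drawn, from left to right, this step is an uncatalysed transfer of two hydrogens from an alcohol to an imine. Partner A is `C[C@H:6]([OH:9])c1c(F)c(F)c(F)c(F)c1F`, which bears H9, H6, C6 and O9, and partner B is `[CH2:7]=[N:4]C`, which bears N4 and C7. C6 carries H6, a methyl group, the hydroxyl oxygen O9 and a ring with five fluorines. N4 carries a methyl group and is double-bonded to the methylene carbon C7. Two bonds form, H6-C7 and H9-N4, and two break, H6-C6 and O9-H9. C6-O9 rises to a double bond and C7-N4 drops to a single bond.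

What should the fluorinated ring do to the barrier? The forecaster reasoned that the ring would pull electron density away from C6. Loss of H6 was thought to build positive character at that carbon. The forecaster argued that this would make the hydride part harder and push the barrier upward. It also reasoned that an uncatalysed transfer would have to break two bonds in one cycle. The forecaster concluded that the barrier should lie above that of a simple aliphatic alcohol.

What should the transition state look like? The forecaster reasoned that the same ring would make the hydroxyl proton more acidic and would ease its passage to N4. It expected the proton transfer to be somewhat advanced, with H9-N4 already fairly short. The forecaster judged that H6 should sit roughly midway between its two carbons, with H6-C6 stretched only moderately. It reasoned that a reaction close to thermoneutral should have a central transition state balanced between reactant and product.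

Now the calculation takes over, and the new bond to nitrogen comes up for inspection. Where does H9 stand at the saddle point? The calculation has H9-N4 at 1.02 Å at the product end of the path and H9-N4 at 1.15 Å at the transition state. The forecast of 1.30 Å for H9-N4 came out 0.15 Å too long.

Next comes the bond that H6 has to leave. How stretched is it by the saddle point? The computed path shows H6-C6 at 1.11 Å at the reactant end of the path and H6-C6 at 1.26 Å at the transition state. The forecast of 1.38 Å for H6-C6 came out 0.12 Å too long.

The two remaining bonds complete the geometry. The hydroxyl bond shows O9-H9 at 0.98 Å at the reactant end of the path and O9-H9 at 1.36 Å at the transition state. The bond growing between H6 and its new carbon shows H6-C7 at 1.53 Å and H6-C7 at 1.12 Å at the product end of the path.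

How far has each bond come on the way from one end of the path to the other? Bond orders are Wiberg bond orders in the IAO basis and charges are IAO charges, at B3LYP-D3(BJ)/def2-SVP. H9-N4 has made 62% of its change in bond order at the transition state, and O9-H9 has made 63% of its change in bond order. H6-C6 has made 35% of its change in bond order, and H6-C7 has made 34% of its change in bond order. On average the four forming and breaking bonds stand at 48% of their change in bond order. Alongside this figure stands a synchronicity of 0.81 at the transition state. The blind forecast that the transition state would be central holds: the saddle point is central. The path runs in one stage.

Does charge pass between the two molecules on the way up? Partner B has given up 0.06 e of charge at the transition state, and partner A has taken up 0.06 e of charge at the transition state. Now the frontier orbitals of the separate molecules. The gap from the HOMO of partner B to the LUMO of partner A at B3LYP-D3(BJ)/def2-SVP, 5.7 eV, is smaller than the gap from the HOMO of partner A to the LUMO of partner B at B3LYP-D3(BJ)/def2-SVP, 7.0 eV.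

What remains is the energy, beginning with the convention for every figure. Unless something else is named, an energy here is an electronic energy with zero-point energy at ωB97M-V/def2-TZVP on geometries from B3LYP-D3(BJ)/def2-SVP in the gas phase and a barrier is counted from the separated molecules.

What does it cost to bend the two molecules into their shapes at the saddle point? The electronic distortion energy of partner A at B3LYP-D3(BJ)/def2-SVP in the gas phase, 61.2 kcal/mol, is larger than that of partner B, 8.2 kcal/mol. Opposite this cost stands an electronic interaction energy of -51.8 kcal/mol between the two distorted partners at the transition state at B3LYP-D3(BJ)/def2-SVP in the gas phase.

Where does the step end, seen from its start? Between the two sides the calculation places a -6.7 kcal/mol reaction energy in electronic energy with zero-point energy between the separate, relaxed molecules of the two sides at ωB97M-V/def2-TZVP//B3LYP-D3(BJ)/def2-SVP in the gas phase.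

And how high is the pass itself? On the geometries optimised at B3LYP-D3(BJ)/def2-SVP, the saddle point's and those of the minima on both sides, the barrier in electronic energy with zero-point energy above the separated molecules in the gas phase comes to 15.6 kcal/mol at B3LYP-D3(BJ)/def2-SVP, 23.9 kcal/mol at B3LYP/6-31G(d), 26.3 kcal/mol at M06-2X/6-311+G(d,p), 23.9 kcal/mol at ωB97X-D/6-311+G(d,p) and 26.6 kcal/mol at ωB97M-V/def2-TZVP. The blind forecast of 35.0 kcal/mol for the barrier in electronic energy with zero-point energy above the separated molecules at ωB97M-V/def2-TZVP//B3LYP-D3(BJ)/def2-SVP in the gas phase came out 8.4 kcal/mol too high.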